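What has to happen to the bonds in `CO[CH:4]=[C:2]=O.C[C:1](C)=[C:6]=O>>CO[C@@H:4]1[C:2](=O)[C:1](C)(C)[C:6]1=O`, and how much does the barrier of this step depend on the way it is calculated?

Two bonds have to be made, C4-C6 and C2-C1, and no bond has to break outright: C4-C2 drops to a single bond, and C1-C6 drops to a single bond. As drawn, from left to right, this step is a [2+2] cycloaddition of two ketenes to a cyclobutane-1,3-dione.

Take the molecules one at a time. The left-hand molecule, `CO[CH:4]=[C:2]=O`, is methoxyketene. Its carbon C4 carries the methoxy group, bound through oxygen, and one hydrogen, and it is doubly bonded to C2. C2 is the central carbon of the ketene unit: it has two double bonds, one to C4 and one to its own oxygen, and it carries no other substituent. The right-hand molecule, `C[C:1](C)=[C:6]=O`, is dimethylketene. Its carbon C1 carries two methyl groups and is doubly bonded to C6, and C6 is again a central carbon, with one double bond to C1 and one to its oxygen.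

Now look at how the new bonds pair these atoms. C4-C6 joins the substituted end of methoxyketene to the central carbon of dimethylketene. C2-C1 joins the central carbon of methoxyketene to the substituted end of dimethylketene. Each molecule gives one end carbon and one central carbon to the new bonds, and neither oxygen takes part in a new bond.

The product has a new four-membered ring of carbon atoms, C4, C2, C1 and C6 in that order. C2 and C6 are now ring ketone carbons, C1 bears its two methyl groups, and C4 bears the methoxy group and its hydrogen and is not a stereocentre: its stereo mark comes only from the atom labels.

Barriers from the separated molecules, in electronic energy, in the gas phase, on geometries optimised at B3LYP-D3(BJ)/def2-SVP. Between M06-2X/def2-TZVP and ωB97M-V/def2-TZVP this step's barrier moves by +0.1 kcal/mol: from 17.4 kcal/mol to 17.5 kcal/mol. That move has a median of -0.4 kcal/mol in its class (99 steps computed alike) and runs from -1.3 kcal/mol to +0.2 kcal/mol in eight of ten: this step lies inside that span. Between M06-2X/def2-TZVP and ωB97M-V/def2-TZVP the class's median move is small, -0.4 kcal/mol: on a next step of this class computed alike it is the allowance that counts: 0.9 kcal/mol around the barrier at M06-2X/def2-TZVP with the median added, as in eight of ten or more of these steps. Held against this step: the sum, 17.0 kcal/mol, lies 0.5 kcal/mol from the barrier at ωB97M-V/def2-TZVP, 17.5 kcal/mol: inside the allowance.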